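How high is the barrier of `c1n(-c2cc(-[c:11]3[cH:1][cH:5][c:9]([n:2][n:8]3)[O:13][C:12](C)(C)[CH:4]=[CH2:6])ccc2)cnc1>>[O:13]=[C:9]1[C@@H:5]([CH:1]=[C:11](c2cc(ccc2)-n2cncc2)[N:8]=[N:2]1)[CH2:6][CH:4]=[C:12](C)C`, and how long are C6-C5 and C12-O13 at its transition state?

Seeing only the structures, the forecaster pictured one concerted event through a cyclic array of O13, C9, C5, C6, C4 and C12. It reasoned that C12 would tolerate cationic character well as a tertiary allylic centre. The forecaster thought that its bond to oxygen would be weak. The electron-poor diazine ring was expected to be a good leaving group, with N2 next to the oxygen on C9 stabilizing the developing negative charge. The forecaster argued that C5 would be a poor nucleophile in such a ring. The forecaster concluded that the transition state would be dissociative, with C12-O13 strongly stretched and C6-C5 long. For the barrier, the forecaster reasoned from an unsubstituted aryl allyl ether. It expected the tertiary centre and the better leaving group to bring the barrier below that reference. It assumed that the gas phase would give the polar transition state no stabilization.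

In kind, the step is the Claisen rearrangement of an allyl aryl ether.

In the reactant, O13 joins C12 to the ring carbon C9, and C12 carries two methyl groups and C4, which is double-bonded to C6. In the product, C6-C5 is a new bond and C12-O13 is lost. There O13 sits on C9 as a carbonyl oxygen, C4-C12 becomes a double bond and C6-C4 turns into a single bond. The aryl group on C11 is drawn the same on both sides.

The origin of both geometries and energies is OrbMol v2 (a neural network potential). Counting starts at the reactant-side minimum, with gas-phase electronic energy.

The height of the climb is the first thing to settle: the calculation yields a barrier of 40.4 kcal/mol. The blind forecast of 30.0 kcal/mol for the barrier lay 10.4 kcal/mol too low. Next comes a 19.0 kcal/mol reaction energy between the minima at either end. A single initial conformer lies behind the barrier.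

The transition state itself is the remaining question. Bond orders are of Wiberg's kind, by GFN2-xTB. The two bonds of the question show up as C6-C5 with a bond order of 0.34 at the transition state and C12-O13 with a bond order of 0.21. Around C9 stand O13-C9 with a bond order of 1.51 and C9-N2 with a bond order of 1.15. Across C12, C4 and C6 stand C4-C12 with a bond order of 1.41 and C6-C4 with a bond order of 1.47. On the C1 side of the ring stand C5-C1 with a bond order of 1.31 and C1-C11 with a bond order of 1.48. On the nitrogen side stand C11-N8 with a bond order of 1.25 and N8-N2 with a bond order of 1.58.

The carbon-oxygen bond comes next: the reactant has C12-O13 at 1.46 Å at the path's reactant end, and the transition state has a C12-O13 distance of 2.20 Å in the transition state. The guess of 2.30 Å for C12-O13 ended up 0.10 Å too long. The new carbon-carbon bond remains: the product has C6-C5 of length 1.56 Å at the path's product end, and the transition state has C6-C5 at 2.14 Å at the saddle. The forecast of 2.50 Å for C6-C5 proved 0.36 Å too long. The potential imitates ωB97M-V with def2-TZVPD. To agree with DFT on similar steps, the energy of the saddle point was lowered by three tenths of a kcal/mol.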